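The enolate `CC[C:6](=[CH2:1])[O:8][B:9](C)C` carries an ethyl group on C6, a methylene end at C1, joined to C6 by the double bond, and on O8 the boron atom B9 with its two methyl groups. The aldehyde `C[CH:2]=[O:5]` bears a methyl group and a hydrogen on C2, the carbon double-bonded to O5. On the other side stands one molecule, the ketone `CC[C:6]([CH2:1][C@@H:2](C)[O:5][B:9](C)C)=[O:8]`, with B9 on O5. As drawn, from left to right, this step is an aldol addition of a boron enolate to an aldehyde over a ring of six in which boron passes from the enolate's oxygen to the aldehyde's. C1-C2 is a new carbon-carbon bond, joining the methylene end of the enolate to the aldehyde carbon, and B9-O5 is a new boron-oxygen bond; O8-B9 is lost. C1-C6 drops to a single bond, O5-C2 drops to a single bond, and C6-O8 rises to a double bond, the carbonyl group of the ketone. C1 now stands as a methylene link between the carbonyl carbon C6 and C2. C2 bears four different substituents in the product, the methyl group, a hydrogen, O5 and C1, and is drawn with one configuration; neither the enolate nor the aldehyde carries a stereocentre as drawn. The comparison is of electronic energies in the gas phase; by reaction energy is meant the difference between the separate, relaxed molecules of the two sides; one set of geometries, optimised at B3LYP-D3(BJ)/def2-SVP, serves both levels. This step's reaction energy is -32.0 kcal/mol at B3LYP-D3(BJ)/def2-SVP and -26.6 kcal/mol at B3LYP-D3(BJ)/def2-TZVP; the shift is +5.4 kcal/mol. Over 54 counted steps of this class, shifts run from +3.9 kcal/mol to +5.6 kcal/mol in eight cases of ten, with a median of +4.9 kcal/mol; this step, one of those counted, lies inside that span. For a further step in this class, add 4.9 kcal/mol to its reaction energy at B3LYP-D3(BJ)/def2-SVP to estimate the one at B3LYP-D3(BJ)/def2-TZVP, give or take 1.0 kcal/mol, that span's farthest reach from its median; that margin is on the change of level alone. On this step: -32.0 kcal/mol plus 4.9 kcal/mol gives -27.1 kcal/mol, where B3LYP-D3(BJ)/def2-TZVP gives -26.6 kcal/mol, 0.5 kcal/mol away, inside the margin.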